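The hydrogen member, `[CH:5]#[N+:6][O-:2].C[C:3](c1ncco1)=[S:8]>>C[C@@:3]1(c2ncco2)[O:2][N:6]=[CH:5][S:8]1`, and the chloro member, `Cl[C:5]#[N+:6][O-:2].C[C:3](c1ncco1)=[S:8]>>C[C@:3]1(c2ncco2)[O:2][N:6]=[C:5](Cl)[S:8]1`, are two versions of one cycloaddition. On the left of each arrow stands a nitrile oxide, a chain of three atoms: C5 is triply bonded to N6, N6 carries the formal positive charge, and O2 carries the formal negative charge. Beside it stands a thioketone, `C[C:3](=[S:8])c1ncco1`, whose C3 is doubly bonded to S8 and also bears a methyl group and an oxazole ring. On the right of each arrow stands a ring of five atoms, in the order C5, N6, O2, C3, S8. Two bonds form, C5-S8 and O2-C3, and they join the two ends of the chain to the two atoms of the thioketone's double bond. As drawn, C5-N6 goes from a triple to a double bond, and S8-C3 drops to a single bond. No atom leaves, and every atom of both reactants ends up in the product. In every member the reacting atoms form a ring of five atoms at the transition state.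

Three further members run the same way: the vinyl member starts from `C=C[C:5]#[N+:6][O-:2]`, the methyl member from `C[C:5]#[N+:6][O-:2]` and the bromo member from `[O-:2][N+:6]#[C:5]Br`. The thioketone is the same throughout, and the one place that varies is the group on C5. That group sits directly on a reacting atom, the carbon that takes up S8, and at the far end of the chain from O2. As drawn, the five fall into three sets: in the methyl and vinyl members C5 carries a carbon atom, in the chloro and bromo members a halogen atom, and in the hydrogen member a lone hydrogen atom. The vinyl group alone brings a second double bond, attached directly to C5.

How high is the climb for each of the five? How far have the new bonds come at the transition state? Which other quantity changes from member to member along with the climb?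

Unless something else is named, an energy here is an electronic energy at ωB97M-V/def2-TZVP on geometries from B3LYP-D3(BJ)/def2-SVP in the gas phase, and a barrier is counted from the separated molecules. Across the group, the highest barrier in electronic energy above the separated molecules at ωB97M-V/def2-TZVP//B3LYP-D3(BJ)/def2-SVP in the gas phase in the series is 5.9 kcal/mol, for the hydrogen member. At the other extreme of the computed values, the lowest barrier in electronic energy above the separated molecules at ωB97M-V/def2-TZVP//B3LYP-D3(BJ)/def2-SVP in the gas phase in the series is 1.8 kcal/mol, for the chloro member. For the two groups bonded through carbon, the barrier in electronic energy above the separated molecules at ωB97M-V/def2-TZVP//B3LYP-D3(BJ)/def2-SVP in the gas phase for the vinyl member, 4.6 kcal/mol, is higher than that for the methyl member, 3.3 kcal/mol. The remaining halogen case comes out with a barrier of 4.2 kcal/mol in electronic energy above the separated molecules at ωB97M-V/def2-TZVP//B3LYP-D3(BJ)/def2-SVP in the gas phase for the bromo member. The five values span a range of 4.1 kcal/mol between the lowest and the highest value of the barrier in electronic energy above the separated molecules at ωB97M-V/def2-TZVP//B3LYP-D3(BJ)/def2-SVP in the gas phase in the series.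

Now the transition states. The bond orders are of Wiberg's kind, in the IAO basis and the charges are IAO charges, at B3LYP-D3(BJ)/def2-SVP. In the calculation, the transition state is early in all five members. The two members drawn at the start give a measure of this. C5-S8 has made 30% of its change in bond order at the transition state of the hydrogen member, and O2-C3 has made 17% of its change in bond order. C5-S8 has made 23% of its change in bond order at the transition state of the chloro member, and O2-C3 has made 13% of its change in bond order.

The distances at the same point of the path come next. At the new bond to sulfur, in rising order of the length of C5-S8 at the transition state: the hydrogen member, 2.37 Å, and the methyl member, 2.39 Å, and the vinyl member, 2.39 Å, about the same; the bromo member, 2.43 Å; the chloro member, 2.47 Å. At the new bond to oxygen, in rising order of the length of O2-C3 at the transition state: the methyl member, 2.38 Å; the vinyl member, 2.44 Å; the hydrogen member, 2.50 Å; the bromo member, 2.56 Å, and the chloro member, 2.57 Å, about the same. Does the O2-C3 distance go along with the barrier here?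

Among the five members, in four of the seven pairs that differ in both, the lower barrier in electronic energy above the separated molecules at ωB97M-V/def2-TZVP//B3LYP-D3(BJ)/def2-SVP in the gas phase goes with the longer O2-C3 distance at the transition state, in the other three with the shorter: the two do not go one way together; in one further pair the barrier differs though that distance does not.

The next quantity sits on the atom that bears the varied group: in rising order of the charge on C5 at the transition state: the hydrogen member, -0.14 e, and the bromo member, -0.12 e, about the same; the chloro member, -0.06 e; the methyl member, 0.05 e, and the vinyl member, 0.05 e, about the same. Does the charge on C5 go along with the barrier here?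

Among the five members, in four of the six pairs that differ in both, the lower barrier in electronic energy above the separated molecules at ωB97M-V/def2-TZVP//B3LYP-D3(BJ)/def2-SVP in the gas phase goes with the more positive charge on C5 at the transition state, in the other two with the more negative: the two do not go one way together; in two further pairs the barrier differs though that charge does not.

Now the reaction energies. With a lone hydrogen atom on C5, the ring closure comes out at a reaction energy of -43.5 kcal/mol in electronic energy between the separate, relaxed molecules of the two sides at ωB97M-V/def2-TZVP//B3LYP-D3(BJ)/def2-SVP in the gas phase for the hydrogen member. The methyl group on C5 gives a reaction energy of -44.0 kcal/mol in electronic energy between the separate, relaxed molecules of the two sides at ωB97M-V/def2-TZVP//B3LYP-D3(BJ)/def2-SVP in the gas phase for the methyl member. The vinyl group gives a reaction energy of -44.9 kcal/mol in electronic energy between the separate, relaxed molecules of the two sides at ωB97M-V/def2-TZVP//B3LYP-D3(BJ)/def2-SVP in the gas phase for the vinyl member. A bromine atom on C5 gives a reaction energy of -50.1 kcal/mol in electronic energy between the separate, relaxed molecules of the two sides at ωB97M-V/def2-TZVP//B3LYP-D3(BJ)/def2-SVP in the gas phase for the bromo member. A chlorine atom in that place gives a reaction energy of -52.8 kcal/mol in electronic energy between the separate, relaxed molecules of the two sides at ωB97M-V/def2-TZVP//B3LYP-D3(BJ)/def2-SVP in the gas phase for the chloro member. Does the reaction energy go along with the barrier here?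

Among the five members, in every pair that differs in both, the lower barrier in electronic energy above the separated molecules at ωB97M-V/def2-TZVP//B3LYP-D3(BJ)/def2-SVP in the gas phase goes with the lower reaction energy between the separate, relaxed molecules of the two sides; in two further pairs the barrier differs though the reaction energy does not.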